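The bonds to be made and broken are read off `CCOC(=O)[C:9]#[N+:4][S-:3].CS[CH:8]=[CH2:2]>>CCOC(=O)[C:9]1=[N:4][S:3][CH2:2][C@@H:8]1SC`. Two bonds form: C9-C8 and S3-C2. No bond breaks. C9-N4 is a triple bond on the left of the arrow and a double bond on the right, and C8-C2 drops to a single bond.

What does each partner bring to these changes? The nitrile sulfide `CCOC(=O)[C:9]#[N+:4][S-:3]` offers the chain C9, N4, S3. C9 carries the ethyl ester group, N4 bears a formal positive charge and S3 a formal negative charge. The vinyl sulfide `[CH2:2]=[CH:8]SC` offers the double bond C8-C2. C8 carries the methylsulfanyl group and C2 is the methylene end.

Which end of the chain meets which end of the double bond? As drawn, C9 bonds to C8, the carbon with the sulfur substituent, and S3 bonds to C2, the methylene end. The two ends of the chain are joined to the two ends of the double bond, so a ring closes.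

What does the product look like? `CCOC(=O)[C:9]1=[N:4][S:3][CH2:2][C@@H:8]1SC` has a five-membered ring that runs C9, N4, S3, C2, C8 and back to C9. The ring keeps one double bond, C9-N4, with the ester group on C9. S3 has two single bonds, to N4 and to C2, and neither N4 nor S3 bears a formal charge as drawn. C8 bears four different groups: a hydrogen, the methylsulfanyl group, C2 and C9. It is a stereocentre, and the product is drawn as one of its two configurations. The ethyl ester group and the methylsulfanyl group come through unchanged.

How many steps lie between the partners and this ring? The reaction as drawn is a single step, with one saddle point between the complex of the two partners and the product. How high is that saddle point?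

Each number in a solvent rests on single points at the gas-phase geometries, in electronic energy at B3LYP-D3(BJ)/def2-SVP, and is set against the gas phase; the barrier is counted from the complex of the two partners; up to 0.5 kcal/mol counts as about the same. For this step the calculation finds a barrier of 11.6 kcal/mol in the gas phase.

In the conductor-like model acetonitrile raises the barrier by 0.3 kcal/mol and toluene raises it by 0.2 kcal/mol: both count as about the same as in the gas phase. In SMD acetonitrile raises the barrier by 0.6 kcal/mol and toluene raises it by 0.8 kcal/mol. For toluene SMD leaves the barrier 0.6 kcal/mol above the conductor-like model's, the larger of the two gaps between the models.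

By charge is meant the IAO charge. The labelled atoms are C9, N4 and S3 of the nitrile sulfide and C8 and C2 of the vinyl group: C9-C8 and S3-C2 form, C9-N4 goes from a triple to a double bond as drawn, and C8-C2 drops to a single bond. The labelled atoms bear about as much charge, whatever its sign, at the transition state as at the reactant end of the path. In every 100 steps computed alike whose labelled atoms bear about as much charge, signs aside, at the transition state, acetonitrile in the conductor-like model lowers the barrier in 47, raises it in 18 and leaves it about the same in 35: this step belongs to the 35 with about the same barrier; in SMD acetonitrile raises this step's barrier.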